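Which bonds have to be made and broken can be read from the reaction as drawn, `Fc1c(F)c(F)c([C@H:6]([CH:3]=[CH2:9])[O:2][C:8](C(Cl)(Cl)Cl)=[NH:1])c(F)c1F>>Fc1c(F)c(F)c(/[CH:6]=[CH:3]\[CH2:9][NH:1][C:8](C(Cl)(Cl)Cl)=[O:2])c(F)c1F`: N1-C9 forms and O2-C6 breaks. As drawn, from left to right, this step is a [3,3]-sigmatropic rearrangement of an allylic imidate to an amide (the Overman type). The reactant is built on a chain of six labelled atoms, running N1, C8, O2, C6, C3, C9. N1 is a nitrogen bearing one hydrogen and joined by a double bond to C8. C8 also carries a trichloromethyl group and a single bond to O2, the oxygen that links it to C6. C6 is the stereocentre of the molecule: it bears one hydrogen, a phenyl ring with five fluorine atoms, O2 and the alkene carbon C3. C3 bears one hydrogen and is joined by a double bond to C9, a methylene end. The two ends of the chain, N1 and C9, are the atoms that become bonded. At the saddle point the six reacting atoms form a ring, in a chair shape. Four further bonds change their order. C8-O2 rises to a double bond, and N1-C8 drops to a single bond. C6-C3 rises to a double bond, and C3-C9 drops to a single bond. In the product C6 is no longer a stereocentre; it bears one hydrogen and the fluorinated ring, and its new double bond to C3 is drawn cis, with that ring and C9 on the same side. C8 is now an amide carbonyl carbon that keeps its trichloromethyl group. N1 bears one hydrogen and holds the new bond to C9, now a methylene carbon attached to C3. Counted from the reactant at its lowest located minimum: electronic energies, gas phase, geometries from B3LYP-D3(BJ)/def2-SVP throughout. Between B3LYP/def2-SVP and B3LYP-D3(BJ)/def2-SVP this step's barrier moves by -6.3 kcal/mol: from 35.6 kcal/mol to 29.3 kcal/mol. Over 122 steps of the class, computed alike, that change has a median of -3.3 kcal/mol; its middle eight tenths run from -5.6 kcal/mol to -2.0 kcal/mol: this step lies under the lower end of that span. For a next step of this class computed alike: add the class's median to the barrier at B3LYP/def2-SVP and allow for 2.3 kcal/mol: in eight of ten or more of these steps the sum lay that near the barrier at B3LYP-D3(BJ)/def2-SVP. On this step itself 35.6 kcal/mol with the median added gives 32.3 kcal/mol, 3.0 kcal/mol from the 29.3 kcal/mol at B3LYP-D3(BJ)/def2-SVP: outside that allowance; with nothing added the two barriers lie 6.3 kcal/mol apart; this step is one of the 122 steps counted. With the geometries unchanged, a better level, ωB97M-V/def2-TZVP, gives this step a barrier of 38.0 kcal/mol.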